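Let us start with what is drawn. The reactant is `[H]/N=[C:6](/C[NH:2][CH:1]=O)[N:3]=C`. C6 is the central carbon: it carries an imine nitrogen with a hydrogen on it, a methylene group, and N3, which is itself doubly bonded to a terminal methylene. The methylene on C6 leads to N2, an amide nitrogen that keeps its hydrogen and is bonded to C1, the formyl carbon with its oxygen. So N2 and C6 are separated by a single carbon atom, and C1 and N3 hang on the outer side of each.

Now we follow the bonds. N2-C6 forms, and with the methylene between them that closes a ring of three atoms, `[H]/N=[C:6]1/C[NH:2]1`. C6-N3 breaks, N2-C1 breaks, and C1-N3 forms, so the formyl group passes from one nitrogen to the other and leaves as `C=[N:3][CH:1]=O`. Four bonds change, two made and two lost, and the reacting atoms N2, C6, N3 and C1 form a ring of four atoms at the saddle point.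

That is all the drawing tells us. How high is the climb to such a saddle point? And how much does the answer depend on the level we ask? Before any figure goes on the board we fix the convention: energies are given in electronic energy at B3LYP-D3(BJ)/def2-SVP in the gas phase, unless something else is named, and a barrier is counted from the minimum at the reactant end of the path.

For the geometry's own level, the calculation gives a barrier of 88.3 kcal/mol in electronic energy above the minimum at the reactant end of the path at B3LYP-D3(BJ)/def2-SVP in the gas phase. Where do the products lie? The calculation gives a reaction energy of 52.5 kcal/mol in electronic energy between the minima at the two ends of the path at B3LYP-D3(BJ)/def2-SVP in the gas phase.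

Next we keep these structures and take away the dispersion term. Here the calculation gives a barrier of 88.6 kcal/mol in electronic energy above the minimum at the reactant end of the path at B3LYP/def2-SVP//B3LYP-D3(BJ)/def2-SVP in the gas phase. Set against the starting value, going from B3LYP-D3(BJ)/def2-SVP to B3LYP/def2-SVP//B3LYP-D3(BJ)/def2-SVP, in electronic energy in the gas phase, moves the barrier, counted from the minimum at the reactant end of the path, by 0.3 kcal/mol, which counts as about the same. For the two ends of the path we find a reaction energy of 50.0 kcal/mol in electronic energy between the minima at the two ends of the path at B3LYP/def2-SVP//B3LYP-D3(BJ)/def2-SVP in the gas phase.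

Then we turn to the remaining level on our board, again as single points. The calculation gives a barrier of 87.4 kcal/mol in electronic energy above the minimum at the reactant end of the path at ωB97M-V/def2-TZVP//B3LYP-D3(BJ)/def2-SVP in the gas phase. For the products it gives a reaction energy of 49.8 kcal/mol in electronic energy between the minima at the two ends of the path at ωB97M-V/def2-TZVP//B3LYP-D3(BJ)/def2-SVP in the gas phase. As for the barrier against the geometry's own level, going from B3LYP-D3(BJ)/def2-SVP to ωB97M-V/def2-TZVP//B3LYP-D3(BJ)/def2-SVP, in electronic energy in the gas phase, moves the barrier, counted from the minimum at the reactant end of the path, by 0.9 kcal/mol, which counts as about the same.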